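`CN(C)C(=O)[CH:9]=[N+:3]=[N-:6].NC(=O)[CH:5]=[CH2:7]`

Two new bonds have to be made here, C9-C5 and N6-C7, and the reaction as drawn is `CN(C)C(=O)[CH:9]=[N+:3]=[N-:6].NC(=O)[CH:5]=[CH2:7]>>CN(C)C(=O)[C@@H:9]1[N:3]=[N:6][CH2:7][C@@H:5]1C(N)=O`. Nothing has to come apart outright. C9-N3 drops to a single bond, and C5-C7 drops to a single bond. N3-N6 is a double bond in both drawings.

Start with the diazo amide `CN(C)C(=O)[CH:9]=[N+:3]=[N-:6]`. Its chain of three atoms runs C9, N3, N6, with a formal plus on N3 and a formal minus on N6. C9 carries one hydrogen and the dimethylamide group. The two ends of the chain, C9 and N6, are the atoms that take the new bonds, and N3 in the middle takes none. The partner `[CH2:7]=[CH:5]C(N)=O` is acrylamide: C5 carries one hydrogen and the primary amide group, and C7 is the methylene end with its two hydrogens.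

The drawing pairs C9 with C5 and N6 with C7. So the two amide groups end up on neighbouring ring carbons, and the methylene carbon C7 ends up bound to nitrogen. Walk round the ring of the product `CN(C)C(=O)[C@@H:9]1[N:3]=[N:6][CH2:7][C@@H:5]1C(N)=O`: C9, N3, N6, C7, C5 and back to C9, five atoms in all, with N3 and N6 joined by a double bond. The formal charges are gone in that drawing, and both nitrogens are neutral. Every atom of both partners is still there: no nitrogen leaves and no hydrogen moves. C9 and C5 are the two stereocentres as drawn.

Both new bonds belong to the same step. At its saddle point the reacting atoms C9, N3, N6, C7 and C5 form a ring of five atoms. How high is the barrier to that saddle point?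

Energies are electronic, at B3LYP-D3(BJ)/def2-SVP; the barrier is counted from the complex of the two partners; each number in a solvent rests on single points at the gas-phase geometries and is set against the gas phase; 0.5 kcal/mol or less counts as about the same. For the step that forms C9-C5 and N6-C7, the calculation finds a barrier of 17.3 kcal/mol in the gas phase. In acetonitrile the conductor-like model raises the barrier by 0.6 kcal/mol and SMD raises it by 0.2 kcal/mol: the second counts as about the same as in the gas phase. In toluene the conductor-like model raises the barrier by 0.3 kcal/mol and SMD raises it by 0.3 kcal/mol: both count as about the same as in the gas phase. Between the two solvents in the conductor-like model the barrier differs by 0.3 kcal/mol, which counts as about the same. The charges are IAO charges. The labelled atoms are C9, N3 and N6 of the diazo chain and C5 and C7 of the alkene, and at them C9-C5 and N6-C7 form, and C9-N3 and C5-C7 drop to single bonds. The labelled atoms bear 0.26 e less charge, whatever its sign, at the transition state than at the reactant end of the path. Of every 100 steps computed alike whose labelled atoms bear over 0.10 e less charge, signs aside, at the transition state, acetonitrile in the conductor-like model lowers the barrier in 31, leaves it about the same in 36 and raises it in 33: this step is one of the 33 with the higher barrier; in SMD acetonitrile leaves this step's barrier about the same.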